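Start at the reactant end of the path and trust only what is drawn: `C/[CH:9]=[CH:2]/Br.O=[N+]([O-])c1cccc([C:1](=[O:6])[O:7][OH:5])c1>>C[C@@H:9]1[C@@H:2](Br)[O:5]1.O=[N+]([O-])c1cccc([C:1]([OH:6])=[O:7])c1`. The step drawn here, read from left to right, is an epoxidation of an alkene by a peracid (the Prilezhaev reaction).

Read the left side with care. C9 carries the methyl group, C2 carries the bromine, and a double bond joins C9 and C2. In the peracid, C1 is attached to a benzene ring that also bears a nitro group. C1 also bears the carbonyl oxygen O6 and the chain of O7, O5 and H5.

Now check the right side atom by atom. O5 is bonded to both C9 and C2, and the former H5 is bonded to O6. One product holds a three-membered ring. So three bonds must form, C9-O5, C2-O5 and H5-O6, and two must break, O5-H5 and O5-O7. C9-C2 drops to a single bond, C1-O6 drops to a single bond, and O7-C1 rises to a double bond.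

A drawing of two ends is a claim about atoms and nothing more. Energies and the order of events belong to the calculation. Read every energy as electronic energy at B3LYP-D3(BJ)/def2-SVP in the gas phase unless the sentence names something else, and every barrier as measured from the complex of the two partners. By bond order is meant the Wiberg bond order in the IAO basis, by charge the IAO charge.

How far does O5 stand from C9 and from C2 at the reactant side of the stretch? The point at 2% of the stretch of the path in which the bonds change has an electronic energy at B3LYP-D3(BJ)/def2-SVP in the gas phase of 7.8 kcal/mol above the complex of the two partners, with 2.36 Å for C9-O5 (bond order 0.05), 2.52 Å for C2-O5 (0.05), 1.74 Å for H5-O6 (0.10), 0.99 Å for O5-H5 (0.75), 1.48 Å for O5-O7 (0.91).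

Where does the transition state lie? The transition state comes at 38% of the stretch of the path in which the bonds change.

How high does the calculation place it? It comes out as a 17.9 kcal/mol barrier at B3LYP-D3(BJ)/def2-SVP in the gas phase, in electronic energy, above the complex of the two partners. Beside that figure stands a 27.4 kcal/mol barrier at ωB97M-V/def2-TZVP//B3LYP-D3(BJ)/def2-SVP in the gas phase, in electronic energy, above the complex of the two partners.

How far have the forming and breaking bonds come at that point? At the transition state the several forming and breaking bonds stand, on average, at 28% of their change in bond order; under 40% counts as early and over 60% as late, so it is early; the per cent of the stretch measures something else, the place on the way.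

Does O5-O7 stand further along there than O5-H5? At the transition state, O5-O7 is further along than O5-H5.

And C9-O5, set against the same O5-H5? C9-O5 is further along than O5-H5 at the transition state.

Do the bonds change together, or one after the other? Along the path O5-H5 lags behind O5-O7, and along the path C9-O5 changes before C2-O5. The path runs in one stage.

And H5, which has to part from O5 and bond to O6: do those two changes run apart or as a pair? Along the path H5-O6 and O5-H5 change together.

What has become of O5-O7 and O5-H5 at the middle of the stretch? The point at 50% of the stretch of the path in which the bonds change has an electronic energy at B3LYP-D3(BJ)/def2-SVP in the gas phase of 16.5 kcal/mol above the complex of the two partners, with 1.84 Å for C9-O5 (bond order 0.50), 2.09 Å for C2-O5 (0.35), 1.62 Å for H5-O6 (0.17), 1.03 Å for O5-H5 (0.69), 1.95 Å for O5-O7 (0.36). From the point at 50% of that stretch the energy has 76.2 kcal/mol yet to fall to the minimum at the product end of the path. For the step as drawn, the calculation gives a reaction energy of -59.7 kcal/mol at B3LYP-D3(BJ)/def2-SVP in the gas phase, in electronic energy, between the minima at the two ends of the path.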